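Notes to self on a pair of cycloadditions that differ in one group. The oxazol-2-yl member as drawn: `C/[N+:3]([CH2-:7])=[CH:2]/[C:8](C)=O.c1coc(C[C:9]#[CH:5])n1>>C[N:3]1[CH2:7][CH:5]=[C:9](Cc2ncco2)[C@@H:2]1[C:8](C)=O`. Start with `[CH2-:7]/[N+:3](C)=[CH:2]\[C:8](C)=O`. N3 carries a methyl group and sits between C2 and C7. C2 carries the acetyl group through C8, and C7 is a bare methylene end. In the alkyne `[CH:5]#[C:9]Cc1ncco1`, C5 is the terminal carbon with its hydrogen. C9 is the internal carbon, and it carries a methylene group that bears the oxazol-2-yl ring. The other member swaps this alkyne for `[CH:5]#[C:9]CC(F)(F)F`, with the trifluoromethyl group on that methylene. The varied group sits further off, with that methylene between it and C9. Two bonds form, C2-C9 and C7-C5. The product `CC(=O)[C@H]1C(Cc2ncco2)=CCN1C` has a five-membered ring with one nitrogen.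

The forecaster reasoned that neither group is conjugated with the triple bond and that both act through the saturated carbon. The forecaster expected the trifluoromethyl group to pull density out of the alkyne and to lower its empty pi orbital. That should make C5 and C9 somewhat more electrophilic toward C7. The oxazole ring was thought to be only mildly withdrawing through its bonds, and any contact of that ring with the other partner should add only a small stabilization. The forecaster concluded that the trifluoromethyl member would have the lower barrier, by a margin coming from a remote inductive effect.

Conventions for the numbers: what follows is electronic energy at ωB97M-V/def2-TZVP on geometries from B3LYP-D3(BJ)/def2-SVP in the gas phase, with each barrier counted from the separated molecules, wherever nothing else is named. The blind forecast that the trifluoromethyl member would have the lower barrier does not hold: the barrier in electronic energy above the separated molecules at ωB97M-V/def2-TZVP//B3LYP-D3(BJ)/def2-SVP in the gas phase for the trifluoromethyl member, 5.1 kcal/mol, is higher than that for the oxazol-2-yl member, 3.1 kcal/mol. On the size of the gap, the blind forecast of 1.2 kcal/mol for the gap by which the trifluoromethyl member would lie below the other, both barriers taken in electronic energy above the separated molecules at ωB97M-V/def2-TZVP//B3LYP-D3(BJ)/def2-SVP in the gas phase, came out 3.2 kcal/mol too large. Set side by side, the barrier in electronic energy above the separated molecules at ωB97M-V/def2-TZVP//B3LYP-D3(BJ)/def2-SVP in the gas phase of the oxazol-2-yl member lies 2.0 kcal/mol below that of the trifluoromethyl member.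

Now each transition state. In the trifluoromethyl member's, the acetyl carbonyl group is s-cis to the reacting C2-N3 double bond, and in the oxazol-2-yl member's that group is s-cis too. The varied group hangs off the methylene on C9. The bond to ask about is C2-C9, and then C7-C5, with the charges on C2, C9, C7 and C5 beside them. Bond orders are Wiberg bond orders in the IAO basis and charges are IAO charges, at B3LYP-D3(BJ)/def2-SVP. At the saddle point, the transition state is early in both members. For those two bonds and four carbons, the two members are about the same in the share of its change in bond order that C2-C9 has made, the share of its change in bond order that C7-C5 has made, the charge on C2, the charge on C7, the charge on C9 and the charge on C5, all at the transition state.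

Where the step ends: the reaction energy in electronic energy between the separate, relaxed molecules of the two sides at ωB97M-V/def2-TZVP//B3LYP-D3(BJ)/def2-SVP in the gas phase for the trifluoromethyl member, -73.6 kcal/mol, and that for the oxazol-2-yl member, -73.8 kcal/mol, are about the same. To close, the pair once more: the barrier in electronic energy above the separated molecules at B3LYP-D3(BJ)/def2-SVP in the gas phase for the oxazol-2-yl member, -1.5 kcal/mol, is lower than that for the trifluoromethyl member, 0.3 kcal/mol.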